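`C[CH2:2]O` and `NO[CH:7]=[O:1]` are the starting structures of the first reaction; `C[C:4](C#N)=[CH2:9]` and `C[O:12][CH3:10]` are those of the second reaction. In the alcohol, C2 bears a methyl group, a hydroxyl group, the hydrogen H2 and one further hydrogen. Beside it stands a formyl compound: C7 bears one hydrogen, a double bond to O1 and a single bond to an oxygen atom, and that oxygen is joined to an amino group. The first reaction ends in `C[CH:2](O)[CH:7](ON)[OH:1]`. Two bonds form on the way there. C2-C7 is a new carbon-carbon bond between the alcohol carbon and the formyl carbon, and H2-O1 is a new bond from the carbonyl oxygen to the hydrogen that came from the alcohol. C2-H2 breaks in the same step, and C7-O1 drops to a single bond. The carbonyl group of the start has become a hydroxyl group on C7. The amino group and its oxygen are drawn unchanged, still attached at C7, and C2 keeps its methyl group, its hydroxyl group and one hydrogen. The drawn product is a chain in which two neighbouring carbons, C2 and C7, each bear a hydroxyl group. At the transition state of this step, C2, H2, O1 and C7 form a ring of four atoms.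

The second reaction opens with a nitrile that is also an alkene: C4 bears a methyl group and a cyano group and is doubly bonded to C9, a methylene end. Its other starting structure is an ether, with O12 between two methyl groups; C10 is the carbon of one of them. The second reaction ends in `C[O:12][C:4](C)(C#N)[CH2:9][CH3:10]`. Two bonds form here as well: C10-C9 joins a methyl carbon of the ether to the methylene end, and O12-C4 joins the ether oxygen to the substituted alkene carbon. C10-O12 breaks in the same step, and C4-C9 drops to a single bond. The methylene end and C10 make up an ethyl group in the product, and O12 with its remaining methyl group is a methoxy group on C4. C4 then bears four groups: methyl, cyano, methoxy and ethyl, with no hydrogen on it. The cyano group is drawn unchanged. C10, O12, C4 and C9 form the ring of four atoms at the transition state here.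

Read side by side, the drawings share a scheme. In each, a single bond of one starting structure opens, and its two ends add to the two atoms of a double bond in the other starting structure. In each, the double bond ends as a single bond, and a new carbon-carbon bond stands in the product. The opened bond joins carbon to hydrogen in the first reaction and carbon to oxygen in the second reaction. The double bond joins carbon to oxygen in the first reaction and carbon to carbon in the second reaction. The substituents differ as well: a hydroxyl group and an amino group attached through oxygen in the first reaction, a cyano group and a methyl group on the alkene in the second reaction. What is there at the end of the first reaction and absent at the start is a hydroxyl group on the former carbonyl carbon; what is there at the end of the second reaction and absent at the start is an ethyl group and a methoxy group on one carbon. The first reaction moves a hydrogen from carbon to oxygen; the second reaction moves a methyl group from oxygen to carbon. Across the two drawings, from the alcohol and the formyl compound to the nitrile and the ether, one or more of the bonds that form or break in the first reaction end at a hydrogen atom, in the second reaction none does; both start from two molecules and end as one; the two are paired because their electronic barriers lie within 5.0 kcal/mol, their heavy atoms within three, they share no molecule and are not of one class.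

Each barrier is counted from the separated molecules; all stand at ωB97M-V/def2-TZVP on geometries from B3LYP-D3(BJ)/def2-SVP in the gas phase. Zero-point and thermal terms come from a frequency calculation at B3LYP-D3(BJ)/def2-SVP, at 298.15 K. From electronic energy to free energy, the first reaction's barrier in kcal/mol reads 80.0 (electronic energy), 78.5 (zero-point energy added), 77.7 (enthalpy), 90.8 (free energy, harmonic, 1 atm), 89.0 (free energy, low modes after Grimme, 1 M). The barrier of the second reaction, kind by kind, in kcal/mol: 83.2 (electronic energy), 81.5 (with zero-point energy), 81.5 (enthalpy), 92.4 (free energy, harmonic, 1 atm), 91.0 (free energy, low modes after Grimme, 1 M). At 298.15 K a move of the standard state from 1 atm to 1 M takes 1.9 kcal/mol (RT ln 24.46) off both free-energy barriers: two molecules become one saddle point in each reaction. What is left of the last step once the standard state is set aside, +0.1 in the first reaction and +0.5 kcal/mol in the second, is the low modes' treatment after Grimme.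

In electronic energy the second reaction's barrier is the higher by 3.2 kcal/mol, in free energy (low modes after Grimme, 1 M) by 2.0 kcal/mol: the gap has shrunk by 1.2 kcal/mol. Zero-point energy changes the first reaction's barrier less the second's by +0.2, the step to enthalpy by -0.8, the step to free energy by +2.2 and the last step by -0.4 kcal/mol; a plus raises the first reaction's barrier against the second's. The largest of the four parts is that of the step to free energy; in 42 of every 100 pairs of this kind (a hydrogen at the changing bonds in one reaction alone; both from two molecules to one) chosen as this one is, computed alike, in which one step leads at all, the same step leads; the step to free energy and the step to enthalpy pull against each other. Going from enthalpy to free energy (harmonic, 1 atm) moves the first reaction's barrier by +13.1 and the second reaction's by +10.9 kcal/mol: the first reaction's step is the higher by 2.2 kcal/mol. The first reaction's step from enthalpy to free energy (harmonic, 1 atm), +13.1 kcal/mol, by its parts: +10.7 from translation, +5.4 from rotation, -3.0 kcal/mol from vibrations. The second reaction: translation +10.7, rotation +5.3, vibrations -5.1 kcal/mol: together the step of +10.9 kcal/mol from enthalpy to free energy (harmonic, 1 atm). The gap between the two steps comes from the vibrations: 2.1 kcal/mol; in the motion of whole molecules (translation and rotation) the two steps differ by no more than 0.5 kcal/mol; in 17 of 100 pairs of this kind in which this step leads the larger of the two differences comes from the vibrations. This pair's two zero-point steps are about the same; in 67 of 100 pairs of this kind the zero-point step is the lower where a hydrogen is among the atoms whose bonds form or break; this share is counted over all pairs of the kind, and asks only which zero-point step is the lower.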